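What the forecaster could see in this case were the structures, the bonds that change, the level, the medium and the question asked; what stayed hidden from it was every number of the calculation. A reader can stand in the same place, starting from the step as drawn: `CC(=O)/[CH:3]=[CH:1]/[CH:4]=[CH:7]/CCC[CH:5]=[CH2:2]>>CC(=O)[C@@H:3]1[CH2:2][C@@H:5]2CCC[C@@H:7]2[CH:4]=[CH:1]1`. The step drawn here, read from left to right, is an intramolecular Diels-Alder reaction.

Read from the left, the open chain carries a carbonyl group on C3. Two double bonds follow, C1-C3 and C7-C4, joined through the single bond C4-C1. A chain of three methylene carbons links C7 to C5, and C5 is double-bonded to the terminal carbon C2. Two bonds form in this step, C7-C5 and C3-C2. C4-C1 rises to a double bond, and C7-C4, C1-C3 and C5-C2 each drops to a single bond. The drawn product `CC(=O)[C@H]1C=C[C@H]2CCC[C@H]2C1` holds a five-membered ring fused to a six-membered ring, and its six-membered ring keeps one double bond.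

The forecaster reasoned that the ketone on C3 would activate the diene to a moderate degree. It judged the terminal alkene to be unactivated, and it concluded that the electronic bias should be moderate. The forecaster thought that the tether should help the two ends meet, and it assumed that the short link would exact a price in reaching a geometry with both pairs aligned. The forecaster reasoned from these points to a figure for the barrier. It expected C7-C5 to be the shorter of the two forming bonds because the short tether would hold those carbons close. It expected C3-C2 to be the longer one. It reasoned that both would still be distant from their final lengths, and it judged the transition state to be central.

The computed geometry comes in next, beginning at the tether end. The optimised structure has C7-C5 measuring 2.23 Å at the transition state. The forecast of 2.15 Å for C7-C5 came out 0.08 Å too short, which counts as a hit. On the side of the carbonyl group, the same structure has C3-C2 measuring 2.21 Å. The forecast of 2.35 Å for C3-C2 came out 0.14 Å too long, which counts as a hit. Set beside these are C7-C5 measuring 1.55 Å at the product end of the path and C3-C2 measuring 1.54 Å.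

A definition comes in at this point: by bond order is meant the Wiberg bond order in the IAO basis, by charge the IAO charge, at B3LYP-D3(BJ)/def2-SVP. The terminal alkene carbon carries -0.29 e on C2 at the reactant end of the path and -0.25 e on C2 at the transition state. Its neighbour carries -0.12 e on C5 at the reactant end of the path and -0.13 e on C5 at the transition state. Of the forming bonds, the structure shows a bond order of 0.37 for C7-C5 and a bond order of 0.38 for C3-C2. C7-C5 has covered 37% of the way to its product bond order, and C3-C2 has covered 38% of the way to its product bond order. C3-C2 and C7-C5 are about equally far along at the transition state, with a synchronicity of 0.99 at the transition state. Along the path C3-C2 and C7-C5 change together, and the path runs in one stage. The bonds of the reacting chain show a bond order of 1.44 for C4-C1 at the transition state and a bond order of 1.44 for C7-C4. Elsewhere in the same framework stand a bond order of 1.40 for C1-C3 and a bond order of 1.49 for C5-C2. On average the two forming bonds stand at 38% of their change in bond order. On the look of the transition state, the blind forecast that the transition state would be central does not hold: this is an early transition state.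

The energies remain. What follows is electronic energy at ωB97M-V/def2-TZVP on geometries from B3LYP-D3(BJ)/def2-SVP in the gas phase, with each barrier counted from the minimum at the reactant end of the path, wherever nothing else is named. The step as a whole has a -37.4 kcal/mol reaction energy between the minima at the two ends of the path, in electronic energy at ωB97M-V/def2-TZVP//B3LYP-D3(BJ)/def2-SVP in the gas phase. At B3LYP-D3(BJ)/def2-SVP, in electronic energy, the SMD (solvation model based on density) continuum model of acetonitrile in place of the gas phase moves the barrier, counted from the reactant at its lowest located minimum, by 0.7 kcal/mol: the two values count as about the same. At B3LYP-D3(BJ)/def2-SVP, in electronic energy, the SMD (solvation model based on density) continuum model of toluene in place of the gas phase moves the barrier, counted from the reactant at its lowest located minimum, by 0.7 kcal/mol: the two values count as about the same. The height of the step across the levels comes last. One set of structures, the saddle point and the minima on both sides as optimised at B3LYP-D3(BJ)/def2-SVP, gives a barrier in electronic energy above the minimum at the reactant end of the path in the gas phase of 18.8 kcal/mol at B3LYP-D3(BJ)/def2-SVP, 21.2 kcal/mol at B3LYP-D3(BJ)/def2-TZVP, 20.5 kcal/mol at M06-2X/6-31G(d), 24.8 kcal/mol at ωB97X-D/def2-TZVP and 23.2 kcal/mol at ωB97M-V/def2-TZVP. The blind forecast of 25.0 kcal/mol for the barrier in electronic energy above the minimum at the reactant end of the path at ωB97M-V/def2-TZVP//B3LYP-D3(BJ)/def2-SVP in the gas phase came out 1.8 kcal/mol too high, which counts as a hit.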